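The question is how far the computed barrier of the step `c1ccc(C[C:4](=[CH2:3])[CH2:9][O:1][C:8]#[N:2])cc1>>c1ccc(C[C:4]([CH2:3][N:2]=[C:8]=[O:1])=[CH2:9])cc1` differs from one level of theory to another.

At the saddle point the reacting atoms form a ring of six atoms: O1, C8, N2, C3, C4 and C9. In the reactant, O1 is bonded to C9 and to C8, C8 is bonded to N2 by a triple bond, and C4 carries C3 by a double bond, C9 by a single bond and the benzyl group as its third substituent. Reading across to the product, the new bond N2-C3 forms and O1-C9 breaks. C9-C4 rises to a double bond and C4-C3 drops to a single bond. C8-O1 rises to a double bond, and N2-C8 is drawn as a double bond in the product. The benzyl group stays as drawn on both sides. The step drawn here, read from left to right, is a [3,3]-sigmatropic rearrangement of an allylic cyanate or thiocyanate to an isocyanate or isothiocyanate.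

The saddle point and the minima on both sides were optimised at B3LYP-D3(BJ)/def2-SVP in gas phase, and every other level here is a single-point energy on those structures. Which way does the barrier shift at each other level, and by how much? How high is the barrier at each level, and what is the reaction energy there? Read every energy as electronic energy at B3LYP-D3(BJ)/def2-SVP in the gas phase unless the sentence names something else, and every barrier as measured from the reactant at its lowest located minimum.

The shifts come in the order of the names, one functional after another, and within a functional one basis set after another. Within the same functional, from B3LYP-D3(BJ)/def2-SVP to B3LYP-D3(BJ)/def2-TZVP//B3LYP-D3(BJ)/def2-SVP the barrier, counted from the reactant at its lowest located minimum, falls by 2.0 kcal/mol; both barriers are in electronic energy in the gas phase. Turning to the next functional, on the basis set of the geometry, from B3LYP-D3(BJ)/def2-SVP to PBE0-D3(BJ)/def2-SVP//B3LYP-D3(BJ)/def2-SVP the barrier, counted from the reactant at its lowest located minimum, rises by 3.6 kcal/mol; both barriers are in electronic energy in the gas phase. With that functional and the other basis set, from B3LYP-D3(BJ)/def2-SVP to PBE0-D3(BJ)/def2-TZVP//B3LYP-D3(BJ)/def2-SVP the barrier, counted from the reactant at its lowest located minimum, rises by 1.5 kcal/mol; both barriers are in electronic energy in the gas phase. For the third functional, from B3LYP-D3(BJ)/def2-SVP to M06-2X/def2-TZVP//B3LYP-D3(BJ)/def2-SVP the barrier, counted from the reactant at its lowest located minimum, rises by 7.6 kcal/mol; both barriers are in electronic energy in the gas phase. The final level changes functional and basis set alike, and here from B3LYP-D3(BJ)/def2-SVP to ωB97X-D/6-311+G(d,p)//B3LYP-D3(BJ)/def2-SVP the barrier, counted from the reactant at its lowest located minimum, rises by 4.3 kcal/mol; both barriers are in electronic energy in the gas phase.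

Now the barriers themselves, in the same order of levels, starting from the level of the geometry. The reference value is a 16.3 kcal/mol barrier at B3LYP-D3(BJ)/def2-SVP in the gas phase, in electronic energy, above the reactant at its lowest located minimum. The change of basis set gives a 14.3 kcal/mol barrier at B3LYP-D3(BJ)/def2-TZVP//B3LYP-D3(BJ)/def2-SVP in the gas phase, in electronic energy, above the reactant at its lowest located minimum. The second functional shows a 19.9 kcal/mol barrier at PBE0-D3(BJ)/def2-SVP//B3LYP-D3(BJ)/def2-SVP in the gas phase, in electronic energy, above the reactant at its lowest located minimum. Its other basis set shows a 17.8 kcal/mol barrier at PBE0-D3(BJ)/def2-TZVP//B3LYP-D3(BJ)/def2-SVP in the gas phase, in electronic energy, above the reactant at its lowest located minimum. The third functional shows a 23.9 kcal/mol barrier at M06-2X/def2-TZVP//B3LYP-D3(BJ)/def2-SVP in the gas phase, in electronic energy, above the reactant at its lowest located minimum. The series closes with a 20.6 kcal/mol barrier at ωB97X-D/6-311+G(d,p)//B3LYP-D3(BJ)/def2-SVP in the gas phase, in electronic energy, above the reactant at its lowest located minimum.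

Now the reaction energies, in that order again. For the level of the geometry the calculation gives a reaction energy of -31.2 kcal/mol at B3LYP-D3(BJ)/def2-SVP in the gas phase, in electronic energy, between the reactant and the product, each at its lowest located minimum. Beside it stands a reaction energy of -29.1 kcal/mol at B3LYP-D3(BJ)/def2-TZVP//B3LYP-D3(BJ)/def2-SVP in the gas phase, in electronic energy, between the reactant and the product, each at its lowest located minimum. The second functional has a reaction energy of -33.0 kcal/mol at PBE0-D3(BJ)/def2-SVP//B3LYP-D3(BJ)/def2-SVP in the gas phase, in electronic energy, between the reactant and the product, each at its lowest located minimum. Its other basis set has a reaction energy of -30.6 kcal/mol at PBE0-D3(BJ)/def2-TZVP//B3LYP-D3(BJ)/def2-SVP in the gas phase, in electronic energy, between the reactant and the product, each at its lowest located minimum. The third functional has a reaction energy of -25.8 kcal/mol at M06-2X/def2-TZVP//B3LYP-D3(BJ)/def2-SVP in the gas phase, in electronic energy, between the reactant and the product, each at its lowest located minimum. The series closes with a reaction energy of -29.5 kcal/mol at ωB97X-D/6-311+G(d,p)//B3LYP-D3(BJ)/def2-SVP in the gas phase, in electronic energy, between the reactant and the product, each at its lowest located minimum.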